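As drawn in `CCC(=O)/[CH:7]=[CH:4]/[CH:8]=[CH:2]\[CH:6]=[C:1]=[O:5]>>CCC(=O)[C@@H:7]1[CH:4]=[CH:8][CH:2]=[CH:6][C:1]1=[O:5]`, a propanoyl group and one hydrogen sit on the reacting carbon C7, and the reacting carbon C1 carries no hydrogen, only its double bonds to O5 and C6. The step drawn here, read from left to right, is a six-electron ring closure of a dienylketene to a cyclohexa-2,4-dienone. The reactant is an open chain, with the ketene unit of C6, C1 and O5 at one end and the propanoyl group at the other; between them lie the double bonds C4-C7 and C2-C8. Across C4-C7, the propanoyl group and C8 stand trans as drawn; across C2-C8, C4 and C6 stand cis. The product is a six-membered carbon ring, running C1, C6, C2, C8, C4, C7 and back to C1, with O5 as a ketone oxygen on C1. The one new bond is C1-C7, and it closes the ring. C4-C7 drops to a single bond, C2-C8 drops to a single bond, and C1-C6 drops to a single bond. C8-C4 rises to a double bond, and C6-C2 rises to a double bond. In the product, C7 has four different partners, namely hydrogen, the propanoyl carbon, C4 and C1, and it is drawn with one configuration. The two levels differ in how the energy is computed, not in the structures: the geometries are those of B3LYP-D3(BJ)/def2-SVP; by reaction energy is meant the difference between the reactant and the product, each at its lowest located minimum; electronic energies in the gas phase are used throughout. The reaction energy of this step is -18.5 kcal/mol at B3LYP-D3(BJ)/def2-SVP, -15.1 kcal/mol at B3LYP-D3(BJ)/def2-TZVP, a shift of +3.4 kcal/mol. Within the class, over 127 counted steps, the shift has a median of +3.3 kcal/mol, eight of ten from +2.5 kcal/mol to +4.2 kcal/mol; among those counted, this step lies inside that span. For a further step in this class, the reaction energy at B3LYP-D3(BJ)/def2-TZVP is estimated as the one at B3LYP-D3(BJ)/def2-SVP plus 3.3 kcal/mol, allowing 0.9 kcal/mol, that span's farthest reach from its median; what the margin covers is the shift's spread among the counted steps, not the error of either level. Worked on this step, -18.5 kcal/mol plus 3.3 kcal/mol makes -15.2 kcal/mol, against -15.1 kcal/mol at B3LYP-D3(BJ)/def2-TZVP, 0.1 kcal/mol away, inside the margin.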